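`COC(=O)C[CH-:4][S@+:9](C)[CH:3](C)[CH3:5]`

The negative carbon C4 carries one hydrogen and a methylene group that leads on to the ester group, and it is bonded to the positive sulfur S9. S9 also holds a methyl group and C3, the carbon of an isopropyl group that is bonded to sulfur. C3 bears a further methyl group and the methyl carbon C5, and H5 is one of the hydrogens on C5.

Which bonds change when these atoms react? The reaction as drawn is `COC(=O)C[CH-:4][S@+:9](C)[CH:3](C)[CH3:5]>>COC(=O)C[CH2:4][S:9]C.C[CH:3]=[CH2:5]`. H5-C4 forms, while H5-C5 and C3-S9 break, and C5-C3 rises to a double bond. The sulfide keeps S9 with its methyl group and C4, and C3 and C5 leave in the alkene. As drawn, from left to right, this step is an alpha',beta elimination of a free sulfonium ylide over five centres, the ylide carbon taking the beta hydrogen, giving an alkene and a sulfide.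

At which level were the structures found? The saddle point and the minima on both sides were optimised at B3LYP-D3(BJ)/def2-SVP, and every other level here is a single point on those geometries. Throughout, the level is B3LYP-D3(BJ)/def2-SVP in the gas phase, the energies are given in electronic energy and a barrier is counted from the reactant at its lowest located minimum, unless something else is named.

What does a change of level do to the barrier of this step? Going from B3LYP-D3(BJ)/def2-SVP to M06-2X/6-31G(d)//B3LYP-D3(BJ)/def2-SVP, in electronic energy in the gas phase, raises the barrier, counted from the reactant at its lowest located minimum, by 4.8 kcal/mol. Then, going from B3LYP-D3(BJ)/def2-SVP to PBE0-D3(BJ)/def2-SVP//B3LYP-D3(BJ)/def2-SVP, in electronic energy in the gas phase, raises the barrier, counted from the reactant at its lowest located minimum, by 1.1 kcal/mol. The next level brings a new basis set: going from B3LYP-D3(BJ)/def2-SVP to PBE0-D3(BJ)/def2-TZVP//B3LYP-D3(BJ)/def2-SVP, in electronic energy in the gas phase, raises the barrier, counted from the reactant at its lowest located minimum, by 3.1 kcal/mol. Of the two levels that remain, going from B3LYP-D3(BJ)/def2-SVP to ωB97M-V/def2-TZVP//B3LYP-D3(BJ)/def2-SVP, in electronic energy in the gas phase, raises the barrier, counted from the reactant at its lowest located minimum, by 7.5 kcal/mol. Finally, going from B3LYP-D3(BJ)/def2-SVP to ωB97X-D/6-311+G(d,p)//B3LYP-D3(BJ)/def2-SVP, in electronic energy in the gas phase, raises the barrier, counted from the reactant at its lowest located minimum, by 4.1 kcal/mol.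

How high, then, is the barrier at each level? In the calculation, on the geometries optimised at B3LYP-D3(BJ)/def2-SVP, the saddle point's and those of the minima on both sides, the barrier in electronic energy above the reactant at its lowest located minimum in the gas phase comes to 14.4 kcal/mol at B3LYP-D3(BJ)/def2-SVP, 19.2 kcal/mol at M06-2X/6-31G(d), 15.5 kcal/mol at PBE0-D3(BJ)/def2-SVP, 17.5 kcal/mol at PBE0-D3(BJ)/def2-TZVP, 21.9 kcal/mol at ωB97M-V/def2-TZVP and 18.5 kcal/mol at ωB97X-D/6-311+G(d,p).

And how far apart in energy do the two sides of the step lie? The calculation starts from a reaction energy that comes to -26.7 kcal/mol between the separate, relaxed molecules of the two sides, in electronic energy at B3LYP-D3(BJ)/def2-SVP in the gas phase. Next comes a reaction energy that comes to -29.6 kcal/mol between the separate, relaxed molecules of the two sides, in electronic energy at M06-2X/6-31G(d)//B3LYP-D3(BJ)/def2-SVP in the gas phase. Then stands a reaction energy that comes to -22.5 kcal/mol between the separate, relaxed molecules of the two sides, in electronic energy at PBE0-D3(BJ)/def2-SVP//B3LYP-D3(BJ)/def2-SVP in the gas phase, and after it a reaction energy that comes to -21.1 kcal/mol between the separate, relaxed molecules of the two sides, in electronic energy at PBE0-D3(BJ)/def2-TZVP//B3LYP-D3(BJ)/def2-SVP in the gas phase. The series goes on with a reaction energy that comes to -26.2 kcal/mol between the separate, relaxed molecules of the two sides, in electronic energy at ωB97M-V/def2-TZVP//B3LYP-D3(BJ)/def2-SVP in the gas phase. It closes with a reaction energy that comes to -30.2 kcal/mol between the separate, relaxed molecules of the two sides, in electronic energy at ωB97X-D/6-311+G(d,p)//B3LYP-D3(BJ)/def2-SVP in the gas phase.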